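Let us start with what is drawn. The reactant `C/N=[C:1]1/C[CH2:8][C:4](=O)[NH:6]1` is a five-membered ring. C1 carries an exocyclic imine nitrogen with a methyl group on it, and within the ring C1 is bonded to N6 and to an unlabelled methylene carbon. N6 bears a hydrogen and is joined to the carbonyl carbon C4. C4 is joined to the methylene C8, which connects to that unlabelled methylene.

The products are `CN=[C:1]1C[CH2:8]1` and `[NH:6]=[C:4]=O`. To get there, N6-C1 breaks and C8-C4 breaks, which releases the fragment made of N6, C4 and its oxygen. C8-C1 forms, and with the methylene carbon between them that closes a three-membered ring. The reacting atoms C1, N6, C4 and C8 make up a ring of four atoms at the transition state.

What do we want to know? Do the three bonds change in one sweep, and which goes when? How long is each at the saddle point?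

On the sequence, along the path N6-C1 changes before C8-C1, and the path runs in two stages through a single transition state, with no minimum between them. The optimised saddle point has lengths of 1.86 Å for C8-C1 and 2.01 Å for C8-C4 and 2.66 Å for N6-C1 at the transition state. For reference, the starting ring shows N6-C1 measuring 1.40 Å at the reactant end of the path and C8-C4 measuring 1.53 Å.

How far has each bond come in electronic terms? A word on definitions: the bond orders are of Wiberg's kind, in the IAO basis and the charges are IAO charges, at B3LYP-D3(BJ)/def2-SVP. On that scale N6-C1 has covered 97% of the way to its product bond order at the transition state, while C8-C4 has covered 59% of the way to its product bond order and C8-C1 has covered 44% of the way to its product bond order.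

Where does the electron density of the cleaved N6-C1 bond sit? The nitrogen carries -0.33 e on N6 at the reactant end of the path and -0.61 e on N6 at the transition state.

Which motion carries the system over the top? In the calculation of the stretching of the three forming and breaking bonds in the imaginary mode, C8-C4 makes up 54%, and of the stretching of the three forming and breaking bonds in the imaginary mode, C8-C1 makes up 45%.

Where between the two ends does this point lie? We find that the saddle point is late.

Now the energies, with the convention stated once: barriers are counted from the minimum at the reactant end of the path; unless something else is named they are given in electronic energy, in the gas phase, at M06-2X/def2-TZVP//B3LYP-D3(BJ)/def2-SVP. How high is the climb? The computed answer is a 99.1 kcal/mol barrier in electronic energy above the minimum at the reactant end of the path at M06-2X/def2-TZVP//B3LYP-D3(BJ)/def2-SVP in the gas phase. Where does the step end? The two fragments arrive with a reaction energy in electronic energy between the minima at the two ends of the path at M06-2X/def2-TZVP//B3LYP-D3(BJ)/def2-SVP in the gas phase that comes to 47.5 kcal/mol.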